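The 4-nitrophenyl member: `O=[N+]([O-])c1ccc([C@@:3]2(C(F)(F)F)[CH2:5][C:1](=O)[O:6]2)cc1>>O=[C:1]=[CH2:5].O=[N+]([O-])c1ccc([C:3](C(F)(F)F)=[O:6])cc1`. The acetoxymethyl member: `CC(=O)OC[C@:3]1(C(F)(F)F)[CH2:5][C:1](=O)[O:6]1>>CC(=O)OC[C:3](C(F)(F)F)=[O:6].O=[C:1]=[CH2:5]`. The two reactions drawn here belong to one class: read from left to right, each is a [2+2] cycloreversion of a beta-lactone to a ketene and a carbonyl compound.

What stays the same in both reactions is the core. Each starting molecule is built on a four-membered ring, and a trifluoromethyl group is attached to that ring in both. Walk round the ring: C1 is the carbonyl carbon, carrying an oxygen outside the ring; C5 is a methylene carbon; C3 is a carbon with no hydrogen on it, and it bears the trifluoromethyl group; O6 is the ring oxygen, joined to both C3 and C1. The 4-nitrophenyl member and the acetoxymethyl member break the same two ring bonds, C5-C3 and O6-C1. No bond forms between atoms that were apart in the ring. C5-C1 and C3-O6 start as single bonds, and each rises to a double bond. C1 and C5 leave as ketene, with the carbonyl oxygen still on C1, and this product is identical in both reactions. C3 and O6 leave as a ketone that keeps the trifluoromethyl group on C3.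

One group differs, and it sits directly on C3, a reacting atom. In the 4-nitrophenyl member it is a benzene ring bonded to C3 through one ring carbon, with a nitro group in the para position. In the acetoxymethyl member it is a methylene carbon bonded to C3, and that carbon carries the oxygen of an acetate ester. Each group stays on C3 and ends up on the ketone carbon of the second product.

The kind of energy and the medium stay the same throughout: electronic energy, in the gas phase; for either member a barrier is the height above the reactant at its lowest located minimum; no structure is optimised anew for either level: the geometries are those of B3LYP-D3(BJ)/def2-SVP; no lower barrier is named where the two lie within 1.0 kcal/mol. The 4-nitrophenyl member comes to a barrier of 57.2 kcal/mol at M06-2X/def2-TZVP, the acetoxymethyl member to one of 54.0 kcal/mol: the two lie 3.2 kcal/mol apart, and the acetoxymethyl member has the lower barrier. At ωB97M-V/def2-TZVP one finds a barrier of 57.5 kcal/mol for the 4-nitrophenyl member and of 54.3 kcal/mol for the acetoxymethyl member; the gap is 3.2 kcal/mol, and the lower barrier is the acetoxymethyl member's. From M06-2X/def2-TZVP to ωB97M-V/def2-TZVP the 4-nitrophenyl member's barrier moves by +0.3 kcal/mol and the acetoxymethyl member's by +0.3 kcal/mol: taken as the acetoxymethyl member's barrier less the 4-nitrophenyl member's, the gap is -3.2 kcal/mol before the change and after, no move to the tenth. For the 170 pairs counted in this class, which 138 reactions make up, the sizes of the moves have these medians: 0.6 kcal/mol for a barrier, 0.5 kcal/mol for a gap; for eight of ten gaps the move is 0.9 kcal/mol or less; of the 134 pairs whose gap is called at M06-2X/def2-TZVP, the order is kept at ωB97M-V/def2-TZVP by 115, turned round by none and too close to call for 19; this pair is one of those counted. Turning to a further pair of the class, the estimate of the gap at ωB97M-V/def2-TZVP is the gap at M06-2X/def2-TZVP, to within 0.9 kcal/mol in eight cases of ten; a barrier by itself moves by 0.6 kcal/mol in the median, more than a gap (0.5 kcal/mol) but less than twice as far; none of these numbers says how accurate either level is. With 0.0 kcal/mol, the move of this pair's gap lies within the 0.9 kcal/mol that eight of ten keep; the acetoxymethyl member has the lower barrier at M06-2X/def2-TZVP and at ωB97M-V/def2-TZVP alike: the order holds.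

How often such an estimate holds was counted on some computed cases of the class; for further cases it may hold less often.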